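`C[C:7](=[O:5])[C@H:1](c1cccnc1)[SiH:9](C)C>>C/[C:7]([O:5][SiH:9](C)C)=[CH:1]/c1cccnc1`

`CCC[C@H:1]([C:7](C)=[O:5])[SiH:9](C)C>>CCC/[CH:1]=[C:7](/C)[O:5][SiH:9](C)C`

One class holds both reactions shown: taken from left to right as drawn, either one is a 1,3-shift of a silyl group from carbon to oxygen.

In the 3-pyridyl member and the propyl member alike, a dimethylsilyl group and an acetyl unit share one carbon. The left-hand side of each reaction is a ketone whose carbon C1, a stereocentre, carries one hydrogen, Si9 of the silyl group, the carbonyl carbon C7 and the varied group; C7 bears a methyl group and is double-bonded to O5. The right-hand side of each is an open-chain alkene with a silyloxy group: Si9 is attached to O5, O5 to C7, and C7 to C1 by a double bond. One bond is new there, Si9-O5, and Si9-C1 is gone. C7-O5 drops to a single bond and C1-C7 rises to a double bond. The one group changed from one member to the other is the group on C1: a six-membered ring with one nitrogen atom in the 3-pyridyl member, a chain of three carbons in the propyl member. On the left-hand side this group stands directly on C1, beside Si9 and C7. On the right-hand side it stands directly on C1 again, at one end of the new double bond.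

For both members the reaction energy is taken between the reactant and the product, each at its lowest located minimum, right-hand side less left-hand side; the reaction energies compared are electronic ones, for the gas phase; structures are not part of the comparison: reactants and products are those optimised at B3LYP-D3(BJ)/def2-SVP for both levels; two reaction energies within 1.0 kcal/mol of each other are too close to call; otherwise the more negative one is named as the lower.

The 3-pyridyl member's reaction energy at B3LYP/def2-SVP amounts to -12.6 kcal/mol, the propyl member's to -10.1 kcal/mol: a difference of 2.5 kcal/mol, and the 3-pyridyl member lies lower.

The 3-pyridyl member has a reaction energy of -10.6 kcal/mol at B3LYP-D3(BJ)/def2-SVP, the propyl member one of -8.8 kcal/mol; the two differ by 1.8 kcal/mol, with the 3-pyridyl member the lower.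

The difference, the propyl member's reaction energy less the 3-pyridyl member's, is what a formal exchange would cost or give: the propyl member's reaction forwards together with the 3-pyridyl member's backwards.

Putting B3LYP-D3(BJ)/def2-SVP in place of B3LYP/def2-SVP shifts the 3-pyridyl member's reaction energy by +2.0 kcal/mol and the propyl member's by +1.3 kcal/mol; with its sign, the difference is +2.5 kcal/mol before and +1.8 kcal/mol after the change, 0.7 kcal/mol apart.

The count for this class covers 196 pairs built from 185 reactions: a pair's difference changes by a median of 0.6 kcal/mol, against 1.4 kcal/mol for a reaction energy alone, both as sizes; in eight pairs out of ten the change is 1.4 kcal/mol or less; a lower member is named at B3LYP/def2-SVP in 156 pairs; at B3LYP-D3(BJ)/def2-SVP that member stays lower in 135, gives way in none, and the call is too close in 21; this pair is one of the pairs counted for the class.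

For a pair of the class that was not counted, the difference at B3LYP/def2-SVP serves as the estimate at B3LYP-D3(BJ)/def2-SVP, to within 1.4 kcal/mol eight times out of ten; in 135 of the 156 ranked pairs the lower member stays the same; for a single reaction energy the median shift is 1.4 kcal/mol: at least twice a difference's 0.6 kcal/mol; the accuracy of either level is not what these counts test.

This pair's own difference changes by 0.7 kcal/mol between the two settings, within the rule's 1.4 kcal/mol; and the 3-pyridyl member keeps the lower reaction energy from B3LYP/def2-SVP to B3LYP-D3(BJ)/def2-SVP.

How often such an estimate holds was counted on some computed cases of the class; for further cases it may hold less often.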